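`Br[C:4]#[N+:8][O-:7].N#CCOC(=O)[CH:6]=[CH2:9]`

Bonds that change: C4-C9 forms and O7-C6 forms. C4-N8, a triple bond in the starting oxide, is a double bond in the product. C9-C6 drops to a single bond. That is the whole bookkeeping for `Br[C:4]#[N+:8][O-:7].N#CCOC(=O)[CH:6]=[CH2:9]>>N#CCOC(=O)[C@@H:6]1[O:7][N:8]=[C:4](Br)[CH2:9]1`.

Reading the structures. `Br[C:4]#[N+:8][O-:7]` is a chain of three reacting atoms, C4, N8 and O7, with bromine on C4, a formal positive charge on N8 and a formal negative charge on O7. `N#CCOC(=O)[CH:6]=[CH2:9]` is an acrylate ester: C9 is the methylene end of the alkene, C6 carries the ester carbonyl, and the ester oxygen carries a cyanomethyl group. The carbon end of the chain goes to C9, the oxygen end goes to C6. The product `N#CCOC(=O)[C@H:6]1[CH2:9][C:4](Br)=[N:8][O:7]1` holds a ring made of O7, N8, C4, C9 and C6, with bromine still on C4 and the ester on C6, next to the ring oxygen.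

At the saddle point the reacting atoms form a ring of five atoms, and the ester carbonyl is noted as s-cis to the reacting C9-C6 double bond. Geometry and frequencies come from B3LYP-D3(BJ)/def2-SVP; every other level named below is a single point on those structures.

Questions for myself. How high is the barrier at the geometry's own level? What do the other two levels give for it, and which way is each shift? What does the reaction energy come to at each of the three?

Convention before any energy: barriers are counted from the separated molecules; unless something else is named they are given in electronic energy, in the gas phase, at B3LYP-D3(BJ)/def2-SVP.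

Starting with the geometry's own level, the saddle point has a barrier in electronic energy above the separated molecules at B3LYP-D3(BJ)/def2-SVP in the gas phase that comes to 2.3 kcal/mol. The ring closure comes with a reaction energy of -46.4 kcal/mol in electronic energy between the separate, relaxed molecules of the two sides at B3LYP-D3(BJ)/def2-SVP in the gas phase.

Next level by name. The single points yield a barrier in electronic energy above the separated molecules at M06-2X/6-31G(d)//B3LYP-D3(BJ)/def2-SVP in the gas phase that comes to 6.0 kcal/mol. As for the shift, going from B3LYP-D3(BJ)/def2-SVP to M06-2X/6-31G(d)//B3LYP-D3(BJ)/def2-SVP, in electronic energy in the gas phase, raises the barrier, counted from the separated molecules, by 3.7 kcal/mol. For product against reactants I note a reaction energy of -58.1 kcal/mol in electronic energy between the separate, relaxed molecules of the two sides at M06-2X/6-31G(d)//B3LYP-D3(BJ)/def2-SVP in the gas phase.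

Third level. Here the calculation finds a barrier in electronic energy above the separated molecules at ωB97X-D/def2-SVP//B3LYP-D3(BJ)/def2-SVP in the gas phase that comes to 6.9 kcal/mol. Product against reactants is a reaction energy of -52.0 kcal/mol in electronic energy between the separate, relaxed molecules of the two sides at ωB97X-D/def2-SVP//B3LYP-D3(BJ)/def2-SVP in the gas phase. For the shift of the barrier, going from B3LYP-D3(BJ)/def2-SVP to ωB97X-D/def2-SVP//B3LYP-D3(BJ)/def2-SVP, in electronic energy in the gas phase, raises the barrier, counted from the separated molecules, by 4.6 kcal/mol.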